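The forecaster could see the drawn structures and the bonds that change, and it could see no number from the calculation. The reaction stands as `O(C)c1ccc(N(C(c2c(Cl)c(Cl)c(Cl)[c:1]([Cl:8])n2)=O)C)cc1OC.C[S-:4]>>C(=O)(N(C)c1cc(OC)c(OC)cc1)c1c(Cl)c(Cl)c([c:1](n1)[S:4]C)Cl.[Cl-:8]`. C1-S4 forms and C1-Cl8 breaks. In kind, the step is an attack of an anion on a halogen-bearing aromatic carbon.

The substrate has a six-membered ring with one nitrogen and four chlorines. C1 stands next to that nitrogen and bears Cl8, and the amide group sits on the ring carbon at the other side of the nitrogen.

What could be reasoned from this alone? The forecaster reasoned that the ring should be very electron-poor. It reasoned that the nitrogen beside C1 could take up negative charge on addition. The forecaster thought the three other chlorines would withdraw inductively, and it thought the amide carbonyl would add further pull. The forecaster judged the sulfur anion soft and fairly stabilised. It expected the two partners to sit bound by ion-dipole and ring contacts before reaction, and it thought that binding would raise the barrier. The forecaster reasoned that delocalisation into the chlorinated ring should hold the barrier down.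

What should the transition state look like? The forecaster pictured the carbon becoming tetrahedral and the chlorine starting to take up charge. The forecaster expected sulfur substantially bound at that point, and it expected chlorine only partly departed. The forecaster guessed one figure for the barrier and one for each changing bond.

What is the barrier? Both energies and geometries were computed with OrbMol v2, a neural network potential. The scale is gas-phase electronic energy, from the partners' complex, unless said otherwise. The calculation arrives at a barrier of 4.9 kcal/mol. The blind guess of 9.0 kcal/mol for the barrier came out 4.1 kcal/mol too high. The path began from one initial conformer.

What separates the two sides in energy? This step carries a -26.1 kcal/mol reaction energy, from one end of the path to the other, the products lying together as one complex.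

Now the bonds. GFN2-xTB gave the Wiberg bond orders and the charges.

Take the sulfur side. The optimised product has a C1-S4 separation of 1.76 Å at the product end. The saddle point shows a bond order of 0.31 for C1-S4 at the transition state and C1-S4 at 2.57 Å in the transition state. The guess of 2.15 Å for C1-S4 was 0.42 Å too short.

Then the chlorine side. The computed reactant has a C1-Cl8 distance of 1.74 Å at the start of the path. The saddle point shows a bond order of 0.96 for C1-Cl8 in the transition state and C1-Cl8 at 1.75 Å at the saddle. The guess of 1.95 Å for C1-Cl8 came out 0.20 Å too long. The potential approximates ωB97M-V/def2-TZVPD. To agree with DFT on like steps, the energy of the saddle point was lowered by three tenths of a kcal/mol.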